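The question is how the step `C[CH:6]=[O:8].[NH2:3][NH:5][CH3:1]>>C[CH:6]([OH:8])[NH:5][NH:3][CH3:1]` runs, which bonds change on the way, and how high its barrier is.

On the aldehyde side, C6 is the carbonyl carbon: it carries a methyl group and a hydrogen, and O8 is double-bonded to it. On the methylhydrazine side, N3 and N5 are bonded to each other. N3 carries two hydrogens, one of them H3, while N5 carries one hydrogen and the methyl group C1. Comparing the two sides of the arrow, three bonds form: C6-N5, O8-H3 and C1-N3. Two bonds break: N3-H3 and C1-N5. C6-O8 drops to a single bond. So the methyl group ends on N3, and the hydrogen H3 ends on O8.

The forecaster reasoned that a methyl shift between two adjacent nitrogens would be the hardest event on this path and would dominate the barrier. The forecaster expected N5 to bond to C6 and H3 to move from N3 to O8 at the outset. Only then should the methyl group leave N5 and land on N3, so N3-H3 should break ahead of C1-N5. The path would then have two distinguishable stages, and its transition state would sit late, in the methyl-transfer region.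

For what follows, energies are given in electronic energy at B3LYP-D3(BJ)/def2-SVP in the gas phase, unless something else is named, and a barrier is counted from the complex of the two partners; by bond order is meant the Wiberg bond order in the IAO basis.

Follow the path from the reactant end and watch C6-N5, O8-H3 and C1-N5. 1% into the stretch of the path in which the bonds change, the electronic energy at B3LYP-D3(BJ)/def2-SVP in the gas phase stands at 8.3 kcal/mol above the complex of the two partners; C1-N3 is 2.36 Å long (bond order 0.01), C6-N5 is 2.21 Å long (0.22), O8-H3 is 1.78 Å long (0.07), C1-N5 is 1.45 Å long (1.02), N3-H3 is 1.03 Å long (0.84).

Where does the transition state lie? The transition state lies at 73% of the stretch of the path in which the bonds change. The blind forecast that the transition state would be late holds: the several forming and breaking bonds have made 68% of their change in bond order at the transition state, on average: by that measure (under 40% early, over 60% late) it is late; where it lies on the way, in per cent of the stretch, is another measure.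

How high is it? The calculation arrives at a barrier in electronic energy above the complex of the two partners at ωB97M-V/def2-TZVP//B3LYP-D3(BJ)/def2-SVP in the gas phase that comes to 86.8 kcal/mol. The path itself shows a barrier in electronic energy above the complex of the two partners at B3LYP-D3(BJ)/def2-SVP in the gas phase that comes to 87.7 kcal/mol. The blind forecast of 55.0 kcal/mol for the barrier in electronic energy above the complex of the two partners at B3LYP-D3(BJ)/def2-SVP in the gas phase came out 32.7 kcal/mol too low.

Do the bonds change together or one after the other? Along the path C1-N5 lags behind C6-N5, and along the path O8-H3 changes before C1-N5. Likewise, along the path C1-N3 lags behind N3-H3. For the two bonds at N5, C6-N5 reaches half of its change at 40% of the stretch of the path in which the bonds change, and C1-N5 reaches half of its change at 73% of that stretch. The blind forecast that the path would run in two stages does not hold: the path runs in one stage. On N3-H3 and C1-N5, the forecast that N3-H3 would change before C1-N5 along the path stays open: the calculation does not settle it.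

Turn then to C1-N3 and N3-H3. 97% into the stretch of the path in which the bonds change, the electronic energy at B3LYP-D3(BJ)/def2-SVP in the gas phase stands at 59.4 kcal/mol above the complex of the two partners; C1-N3 is 1.83 Å long (bond order 0.90), C6-N5 is 1.41 Å long (1.01), O8-H3 is 0.97 Å long (0.82), C1-N5 is 2.02 Å long (0.06), N3-H3 is 1.98 Å long (0.05). The point at 97% of that stretch is not the path's end: its energy stands 66.3 kcal/mol above the minimum at the product end of the path. The step has a reaction energy of -6.9 kcal/mol in electronic energy between the minima at the two ends of the path at B3LYP-D3(BJ)/def2-SVP in the gas phase.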